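On the left side of `CC(C)C1([S@H+:4][Si-:6](C)C)CC1>>CC(C)C1([S:4][SiH:6](C)C)CC1`, the sulfur S4 carries the hydrogen H4 and a ring carbon that also bears an isopropyl group, and S4 is joined to the silicon Si6, which bears two methyl groups. The step drawn here, read from left to right, is a shift of a hydrogen from sulfur to silicon in the Lewis adduct of a silylene with a single thiol molecule, the second half of the insertion into the S-H bond, computed in the gas phase. The ring has three carbon atoms: the one that bears the isopropyl group and two methylene groups. The reactant `CC(C)C1([SH+:4][Si-:6](C)C)CC1` is drawn with two formal charges, positive on S4 and negative on Si6, and each of these two atoms has three neighbours. The product `CC(C)C1([S:4][SiH:6](C)C)CC1` is a neutral molecule with no formal charge on any atom. In it S4 has two neighbours, the ring carbon and Si6, and Si6 has four, namely S4, the former H4 and the two methyl carbons. The new bond on the product side is Si6-H4, which joins the silicon to the hydrogen that S4 held in the reactant. The bond that is gone is S4-H4. One set of geometries, optimised at B3LYP-D3(BJ)/def2-SVP, serves both levels; by reaction energy is meant the difference between the reactant and the product, each at its lowest located minimum; all energies are electronic energies in the gas phase. The reaction energy of this step is -52.3 kcal/mol at B3LYP-D3(BJ)/def2-SVP, -54.3 kcal/mol at ωB97M-V/def2-TZVP; that is a shift of -2.0 kcal/mol. Over 141 counted steps of this class, the median shift is -1.7 kcal/mol and eight of ten fall between -2.5 kcal/mol and -0.9 kcal/mol; this step is among those counted and lies inside that span. For a further step in this class, take 1.7 kcal/mol off the value at B3LYP-D3(BJ)/def2-SVP, and the result estimates that step's reaction energy at ωB97M-V/def2-TZVP, allowing 0.8 kcal/mol, that span's farthest reach from its median; what the margin covers is the shift's spread among the counted steps, not the error of either level. This step by the rule: -52.3 kcal/mol less 1.7 kcal/mol comes to -54.0 kcal/mol, against -54.3 kcal/mol at ωB97M-V/def2-TZVP, 0.3 kcal/mol away, inside the margin; the rule aside, 2.0 kcal/mol separates the value at B3LYP-D3(BJ)/def2-SVP from the value at ωB97M-V/def2-TZVP.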